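As drawn, one molecule has a carboxyl group next to a methylene carbon, and the other has an amino group and a hydroxyl group on the two ends of a carbon-carbon double bond. The step as drawn is `C[CH2:1][C:6](=O)O.N/[CH:3]=[CH:2]\O>>C[CH2:1][CH:3](N)[CH:2](O)[C:6](=O)O`. The steps of its class are taken from two public data sets and computed anew: those in which the same pattern of bonds between the same elements forms, breaks and changes in order.

The molecule on the left, `C[CH2:1][C:6](=O)O`, is propanoic acid. Its chain has three carbons: a methyl group, the methylene carbon C1 and the carboxyl carbon C6. C1 carries the methyl group and two hydrogens. C6 carries a carbonyl oxygen and a hydroxyl group, and its one bond to carbon is the single bond to C1.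

The other molecule, `N/[CH:3]=[CH:2]\O`, is a two-carbon alkene with one group on each end. C3 bears the amino group and one hydrogen, and C2 bears the hydroxyl group and one hydrogen. The amino and hydroxyl groups are drawn on the same side of the double bond. Neither alkene carbon carries a carbon group.

The chain of the acid is cut, and the two alkene carbons are set into the gap. C1-C6 breaks. C1-C3 forms and C6-C2 forms, while C2-C3 drops to a single bond. Two bonds form and one breaks, and no hydrogen changes its atom. At the saddle point the reacting atoms C1, C3, C2 and C6 form a ring of four atoms. In the product, `C[CH2:1][CH:3](N)[CH:2](O)[C:6](=O)O`, C3 now bears an ethyl group beside its amino group, and C2 bears the carboxyl group beside its hydroxyl group.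

Both barriers are electronic energies in the gas phase, counted from the separated molecules, on geometries from B3LYP-D3(BJ)/def2-SVP. This step's barrier reads 59.2 kcal/mol at B3LYP/def2-SVP and 51.7 kcal/mol at B3LYP-D3(BJ)/def2-SVP, a move by -7.5 kcal/mol. The class's own record, 189 steps computed alike: a median move of -7.1 kcal/mol, eight of ten from -8.6 kcal/mol to -5.6 kcal/mol: this step lies inside that span. The barrier at B3LYP/def2-SVP with the class's median added came within 1.5 kcal/mol of the barrier at B3LYP-D3(BJ)/def2-SVP in eight of ten or more of these steps: allow for as much on a next step of the class. This step's own sum, 52.1 kcal/mol, misses its barrier at B3LYP-D3(BJ)/def2-SVP by 0.4 kcal/mol: within the allowance; without the median added the miss is 7.5 kcal/mol; this step is itself among the 189 steps counted.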